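`C[C-:7]([N+:4](C1CC1)=[CH2:9])[CH:2]=[C:1](C)[CH3:6]>>C/[C:7]([N:4](C1CC1)[CH3:9])=[CH:2]/[C:1](C)=[CH2:6]`

`C[C-:7]([N+:4](c1cccnc1)=[CH2:9])[CH:2]=[C:1](C)[CH3:6]>>C/[C:7]([N:4](c1cccnc1)[CH3:9])=[CH:2]/[C:1](C)=[CH2:6]`

Taken from left to right as drawn, each of the two reactions is a [1,6] shift of hydrogen from a methyl group, cis to the dipole on the far carbon of the vinyl group, to the methylene end of a vinyl azomethine ylide, giving an N-methyl-1-aminodiene.

The two reactions differ in a single group, the one on N4: a cyclopropyl group in the cyclopropyl member, a 3-pyridyl group in the 3-pyridyl member. On the left-hand side of each reaction stands a vinyl azomethine ylide. N4 carries a formal positive charge and a double bond to the methylene carbon C9; its neighbour C7 carries a formal negative charge, a methyl group and the vinyl carbon C2. C2 is double-bonded to C1, which bears two methyl groups, one of them C6 with its hydrogen H6. On the right-hand side stands an uncharged diene with an amine nitrogen at C7. In both reactions the right-hand side has the H6-C9 bond, which makes C9 a methyl group on N4, and the H6-C6 bond is gone. N4-C9 drops to a single bond, C2-C7 rises to a double bond, C1-C2 drops to a single bond, and C6-C1 rises to a double bond, which makes C6 a methylene end. On each side the changed group is bonded through one of its ring atoms directly to N4, an atom whose bond to C9 changes.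

The reaction energies compared are electronic ones, from the single level B3LYP-D3(BJ)/def2-SVP; one definition serves both members: right-hand side less left-hand side, taken between the reactant and the product, each at its lowest located minimum; in the solvent model no structure is relaxed again: reactants and products stand as optimised in the gas phase; two reaction energies within 1.0 kcal/mol of each other are too close to call; otherwise the more negative one is named as the lower.

The cyclopropyl member has a reaction energy of -22.6 kcal/mol in the gas phase, the 3-pyridyl member one of -27.1 kcal/mol, so that the 3-pyridyl member lies 4.5 kcal/mol lower.

In a conductor-like polarizable continuum model of toluene the cyclopropyl member shows a reaction energy of -22.3 kcal/mol, the 3-pyridyl member one of -27.8 kcal/mol: a difference of 5.5 kcal/mol, and the 3-pyridyl member lies lower.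

The difference, the 3-pyridyl member's reaction energy less the cyclopropyl member's, is what a formal exchange would cost or give: the 3-pyridyl member's reaction forwards together with the cyclopropyl member's backwards.

On going from the gas phase to the conductor-like model of toluene the reaction energy of the cyclopropyl member shifts by +0.3 kcal/mol, the one of the 3-pyridyl member by -0.7 kcal/mol; the difference was -4.5 kcal/mol and becomes -5.5 kcal/mol: a change of 1.0 kcal/mol.

For this class the count runs over 58 pairs, which draw on 63 reactions: signs aside, the median is 0.4 kcal/mol for a reaction energy's shift and 0.7 kcal/mol for a difference's change, and 1.0 kcal/mol bounds the change in eight pairs out of ten; of 51 pairs with a lower member in the gas phase, that member is still the lower in the conductor-like model of toluene in 51, the other one in none, and the call is too close in none; the pairs counted for the class include this pair.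

If a further pair from the class is to be judged, the difference in the conductor-like model of toluene can be put equal to the one in the gas phase, a rule that is off by 1.0 kcal/mol or less eight times out of ten; the ranking is kept in 51 of 51 ranked pairs; for a single reaction energy the median shift, 0.4 kcal/mol, is not above the 0.7 kcal/mol by which a difference changes; what is measured is the change of medium, not the error of the continuum model.

For this pair the rule is off by 1.0 kcal/mol, a miss within the 1.0 kcal/mol that covers eight pairs in ten; in the gas phase as in the conductor-like model of toluene, the lower reaction energy belongs to the 3-pyridyl member.

How often such an estimate holds was counted on some computed cases of the class; for further cases it may hold less often.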